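The forecaster could see the structures and the bonds that change, and it could see no number of the calculation. The reaction as drawn is `O=C(OCC)[C@H]1S(=O)([C@H]([C@H]([N:8]([C@@H]1c1ncccc1)CCC[CH2:6][Br:2])c1ncccc1)C(OCC)=O)=O>>O=C([C@H]1[C@H]([N+:8]2([C@@H]([C@@H](C(=O)OCC)S1(=O)=O)c1ccccn1)CCC[CH2:6]2)c1ncccc1)OCC.[Br-:2]`.

The change drawn is a displacement of bromide by an amine of the same chain, which closes a ring.

What can be read off the drawing? The reactant has a six-membered ring of four carbons, one nitrogen and one sulfur. Two of those carbons bear pyridyl rings, two bear ester groups, and the sulfur bears two oxygens. The ring nitrogen is N8, and its chain of four carbons has C6 at the tip, with Br2 on C6. N8-C6 forms and C6-Br2 breaks. The product has a new five-membered ring. N8 bears a positive formal charge there, and Br2 stands as bromide.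

How high would the barrier be, seen from the structures alone? The forecaster reasoned that a neutral molecule must separate into a cation and an anion in the gas phase. It thought the transition state would have to pay for much of that separation. The forecaster judged N8 to be a poor nucleophile. It thought the two pyridyl-bearing carbons beside N8 would hinder attack. It argued that the sulfone and ester groups would reduce the donor strength of N8. The tether was expected to help against the entropy penalty, and the forecaster judged five-membered ring closure to be favourable. The forecaster guessed its barrier from these costs and that help.

How long would the two changing bonds be at the transition state? The forecaster expected a late transition state, with C6-Br2 strongly stretched from its normal length. It reasoned that N8-C6 should be fairly advanced because the transition state would be late and the tether would draw the nitrogen close.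

What does the calculation say of the barrier? Gas-phase free energy (298 K and 1 atm, low modes treated after Grimme) is meant, counted from the starting minimum. Both energies and geometries were taken from a neural network potential named OrbMol v2. The reactant faces a barrier of 36.2 kcal/mol. The blind forecast of 29.0 kcal/mol for the barrier lay 7.2 kcal/mol too low. A single starting conformer underlies the barrier.

And the step as a whole? It comes with a reaction energy that comes to 17.8 kcal/mol between the two end minima, the products staying together as an ion pair.

What of the bond that breaks? GFN2-xTB gave the bond orders, of Wiberg's kind. In the reactant the computation returns C6-Br2 of length 1.96 Å at the start of the path. The computed saddle point shows C6-Br2 of length 2.60 Å at the saddle. The forecast of 2.65 Å for C6-Br2 proved 0.05 Å too long. That bond carries a bond order of 0.49 for C6-Br2.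

What of the bond that forms? The product has N8-C6 of length 1.55 Å at the end of the path. The new bond at the transition state carries a bond order of 0.35 for N8-C6 in the transition structure. The computed geometry there has N8-C6 at 2.01 Å in the transition state. The guess of 2.05 Å for N8-C6 was 0.04 Å too long. The potential imitates ωB97M-V/def2-TZVPD. The uphill reaction energy belongs to the gas phase. A polar solvent stabilises the ammonium and bromide ions, and there such a ring closure runs downhill.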